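What sits on the reacting atoms? Start from the drawing: `Br[C:9]#[N+:6][O-:3].C[C:5](C)=[CH:2]c1ccccc1Cl>>C[C:5]1(C)[C:9](Br)=[N:6][O:3][C@@H:2]1c1ccccc1Cl`. C9 carries bromine and is bonded to N6, and N6 carries O3, which bears a formal negative charge. C5 carries two methyl groups. C2 carries one hydrogen and a benzene ring with chlorine on the ring carbon next to the point of attachment.

Which bonds have to change? Two bonds form, C9-C5 and O3-C2, and C5-C2 drops to a single bond. C9-N6 is drawn triple on the left and double on the right. The product holds a ring of five atoms: C5, C9, N6, O3 and C2. The step drawn here, read from left to right, is a 1,3-dipolar cycloaddition of a nitrile oxide to an alkene.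

Where do the energies come from? The saddle point and the minima on both sides were optimised at B3LYP-D3(BJ)/def2-SVP in the gas phase, and each further level is a single point on those geometries. At the saddle point the reacting atoms form a ring of five atoms. How high is the barrier to this step, and how far does that number differ from level to level? What follows is electronic energy at B3LYP-D3(BJ)/def2-SVP in the gas phase, with each barrier counted from the separated molecules, wherever nothing else is named.

What does a change of basis set alone do? In electronic energy in the gas phase, the change from B3LYP-D3(BJ)/def2-SVP to B3LYP-D3(BJ)/def2-TZVP//B3LYP-D3(BJ)/def2-SVP raises the barrier, counted from the separated molecules, by 2.2 kcal/mol. And a second basis set, with the functional kept? In electronic energy in the gas phase, the change from B3LYP-D3(BJ)/def2-SVP to B3LYP-D3(BJ)/6-31G(d)//B3LYP-D3(BJ)/def2-SVP lowers the barrier, counted from the separated molecules, by 2.4 kcal/mol. What happens on that same basis set once the dispersion term is left out of the level? In electronic energy in the gas phase, the change from B3LYP-D3(BJ)/def2-SVP to B3LYP/6-31G(d)//B3LYP-D3(BJ)/def2-SVP raises the barrier, counted from the separated molecules, by 7.2 kcal/mol. What of another functional on that basis set? In electronic energy in the gas phase, the change from B3LYP-D3(BJ)/def2-SVP to M06-2X/6-31G(d)//B3LYP-D3(BJ)/def2-SVP raises the barrier, counted from the separated molecules, by 5.2 kcal/mol. And a third functional, with the basis set of the first question? In electronic energy in the gas phase, the change from B3LYP-D3(BJ)/def2-SVP to ωB97M-V/def2-TZVP//B3LYP-D3(BJ)/def2-SVP raises the barrier, counted from the separated molecules, by 6.0 kcal/mol.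

What, then, are the barriers themselves? In the calculation the step faces a barrier that comes to 6.8 kcal/mol above the separated molecules, in electronic energy at B3LYP-D3(BJ)/def2-SVP in the gas phase. The first single point yields a barrier that comes to 9.0 kcal/mol above the separated molecules, in electronic energy at B3LYP-D3(BJ)/def2-TZVP//B3LYP-D3(BJ)/def2-SVP in the gas phase. The second brings a barrier that comes to 4.4 kcal/mol above the separated molecules, in electronic energy at B3LYP-D3(BJ)/6-31G(d)//B3LYP-D3(BJ)/def2-SVP in the gas phase. The third shows a barrier that comes to 14.0 kcal/mol above the separated molecules, in electronic energy at B3LYP/6-31G(d)//B3LYP-D3(BJ)/def2-SVP in the gas phase. The fourth has a barrier that comes to 12.0 kcal/mol above the separated molecules, in electronic energy at M06-2X/6-31G(d)//B3LYP-D3(BJ)/def2-SVP in the gas phase. The fifth carries a barrier that comes to 12.8 kcal/mol above the separated molecules, in electronic energy at ωB97M-V/def2-TZVP//B3LYP-D3(BJ)/def2-SVP in the gas phase.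

One question remains open: what separates the two sides of the drawing, at each of these levels? The optimised structures give a reaction energy of -51.0 kcal/mol between the separate, relaxed molecules of the two sides, in electronic energy at B3LYP-D3(BJ)/def2-SVP in the gas phase. The first single point yields a reaction energy of -46.5 kcal/mol between the separate, relaxed molecules of the two sides, in electronic energy at B3LYP-D3(BJ)/def2-TZVP//B3LYP-D3(BJ)/def2-SVP in the gas phase. The second brings a reaction energy of -55.2 kcal/mol between the separate, relaxed molecules of the two sides, in electronic energy at B3LYP-D3(BJ)/6-31G(d)//B3LYP-D3(BJ)/def2-SVP in the gas phase. The third shows a reaction energy of -44.7 kcal/mol between the separate, relaxed molecules of the two sides, in electronic energy at B3LYP/6-31G(d)//B3LYP-D3(BJ)/def2-SVP in the gas phase. The fourth has a reaction energy of -61.9 kcal/mol between the separate, relaxed molecules of the two sides, in electronic energy at M06-2X/6-31G(d)//B3LYP-D3(BJ)/def2-SVP in the gas phase. The fifth carries a reaction energy of -58.4 kcal/mol between the separate, relaxed molecules of the two sides, in electronic energy at ωB97M-V/def2-TZVP//B3LYP-D3(BJ)/def2-SVP in the gas phase.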